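Start from the drawing, `C[C:8](=O)[N:5](C)O[CH:4]=[O:7]>>C[C:8](=O)[O:7][C@@H:4]1O[N:5]1C`: N5 carries a methyl group and an acetyl group, whose carbonyl carbon is C8, and a formyl group is attached to N5 through an oxygen atom, with C4 as the formyl carbon and O7 as its carbonyl oxygen. The steps of its class are taken from two public data sets and computed anew: those in which the same pattern of bonds between the same elements forms, breaks and changes in order.

The reactant is one neutral open-chain molecule with no ring anywhere, and the step takes place inside it, with no second partner on either side of the arrow. N5 has three single bonds as drawn: to its methyl carbon, to C8 and to the unlabelled oxygen. That oxygen links N5 to C4. Besides N5, C8 bears a methyl group and a double-bonded oxygen. C4 bears one hydrogen, the double-bonded O7 and the linking oxygen, with no carbon substituent at all.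

Four bonds change. N5-C8 breaks, and the acetyl group loses its link to nitrogen. C8-O7 forms, giving the acetyl group a new link to oxygen. N5-C4 forms, a new bond between the nitrogen and the former formyl carbon. C4-O7 drops to a single bond. The nitrogen-oxygen bond and the bond from the linking oxygen to the formyl carbon stay as drawn on both sides of the arrow. At the saddle point the reacting atoms N5, C4, O7 and C8 form a ring of four atoms.

The product, `C[C:8](=O)[O:7][C@@H:4]1O[N:5]1C`, has what the reactant lacks: a three-membered ring of one carbon, one oxygen and one nitrogen, an oxaziridine. Its ring carbon C4 now bears an acetoxy group through O7, and is drawn as a stereocentre.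

Geometries from B3LYP-D3(BJ)/def2-SVP; on them electronic energies in the gas phase, barriers from the minimum at the reactant end of the path. 59.3 kcal/mol at B3LYP/def2-SVP, 59.3 kcal/mol at B3LYP-D3(BJ)/def2-SVP: this step's barrier moves by 0.0 kcal/mol between the two. Its class, 96 steps computed alike, has a median of -0.3 kcal/mol for that change, with eight of ten from -1.0 kcal/mol to +0.2 kcal/mol: this step lies inside that span. Between B3LYP/def2-SVP and B3LYP-D3(BJ)/def2-SVP the class's median move is small, -0.3 kcal/mol: on a next step of this class computed alike it is the allowance that counts: 0.7 kcal/mol around the barrier at B3LYP/def2-SVP with the median added, as in eight of ten or more of these steps. For this step the sum is 59.0 kcal/mol and the barrier at B3LYP-D3(BJ)/def2-SVP 59.3 kcal/mol: 0.3 kcal/mol apart, within the allowance; with nothing added the two barriers lie 0.0 kcal/mol apart; this step is itself among the 96 steps counted.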